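`Cl[C:1]#[N+:5][O-:6].CCS(=O)(=O)[C:7]#[N:9]`

A chlorine atom sits on C1 of the nitrile oxide `Cl[C:1]#[N+:5][O-:6]`. In this molecule C1 is triple-bonded to N5, which carries a formal positive charge, and N5 is singly bonded to O6, which carries a formal negative charge. C1 and O6 are the two ends of this three-atom unit. The second molecule, `CCS(=O)(=O)[C:7]#[N:9]`, is a nitrile: its cyano carbon C7, triple-bonded to N9, bears an ethylsulfonyl group through sulfur, and N9 is a terminal atom with no substituent. The sulfur next to C7 carries two oxygen atoms and an ethyl group. The cyano group adds across the ends of the nitrile oxide: the new bond C1-N9 forms at one end, and the new bond O6-C7 forms at the other. In the same step, C1-N5 and N9-C7, each drawn triple, drop to double bonds. The product `CCS(=O)(=O)[c:7]1[o:6][n:5][c:1](Cl)[n:9]1` holds a new five-membered ring of two carbon atoms, two nitrogen atoms and one oxygen atom, in which one ring carbon bears the chlorine, the other bears the ethylsulfonyl group, and the formal charges are gone. 33 reactions that we have computed ourselves make up a card (a summary in numbers, counted over reactions of one class) of this reaction's class: each is, as drawn, a 1,3-dipolar cycloaddition of a nitrile oxide to a nitrile; all of them pair a nitrile oxide with a nitrile whose cyano group stands on a saturated carbon or an aromatic ring, a cyanoformate ester, a carbamoyl cyanide, a sulfonyl cyanide, or an N,N-disubstituted cyanamide; in all they have 8 to 11 non-hydrogen atoms. At ωB97M-V/def2-TZVP//B3LYP-D3(BJ)/def2-SVP in the gas phase, all energies are electronic; a barrier counts from the separated molecules. Eight of ten barriers of the card lie between 8.6 kcal/mol and 14.1 kcal/mol; the median is 10.7 kcal/mol. The card checks itself: one member is left out and estimated by the median of the rest, and so each in turn; the mean miss is 1.8 kcal/mol, and 61% of the members are met within two kcal/mol. The card's estimate for this reaction, made without it, comes to 10.8 kcal/mol. For this reaction the calculation gives a barrier of 7.0 kcal/mol. The range of eight in ten of the card's barriers has this one under its lower end. The estimate is 3.8 kcal/mol too high; this miss is larger than the card's mean error, 1.8 kcal/mol. At the saddle point, eight of ten of the card's reactions show C1-N9 at 1.97 Å to 2.09 Å; estimate 2.03 Å, calculation 2.11 Å; eight of ten of the card's reactions show O6-C7 at 2.19 Å to 2.51 Å; estimate 2.29 Å, calculation 2.24 Å.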